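Here is today's step: `O=C[C:4]1=[C:5](c2ccccc2)[CH2:1][C:8](=[O:7])[CH2:9]1>>O=C[C:4]([C:5](c1ccccc1)=[CH2:1])=[CH2:9].[C-:8]#[O+:7]`. Start with the ketone on the left and read off what sits where. It is a five-membered ring. The carbonyl carbon C8 carries O7 and has a methylene on either side, C1 and C9. C1 is joined to C5, and C5 bears the phenyl group. C9 is joined to C4, and C4 bears the formyl group. C4 and C5 are tied to each other by the double bond of the ring. So each methylene sits next to a substituted alkene carbon, with the phenyl group on one side and the formyl group on the other, and you can see from the drawing that the two flanks of the ketone differ.

Now compare the two sides of the arrow. As drawn, from left to right, this step is a cheletropic loss of carbon monoxide from a cyclic ketone to a diene. What has to change? Two bonds break, C1-C8 and C9-C8. C1-C5 rises to a double bond, C4-C9 rises to a double bond, and C5-C4 drops to a single bond. C8-O7, drawn double in the ketone, is drawn triple in `[C-]#[O+]`. The other ring atoms, with their phenyl and formyl groups, make up the diene `[CH2:9]=[C:4](C=O)[C:5](=[CH2:1])c1ccccc1`, which has C1 and C9 as its methylene ends.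

That leaves you with four questions. How high is the barrier? Where on the path does the transition state lie? Does the path run in one stage? And do C1-C8 and C9-C8 change together, or one after the other?

Two notes before you walk the path. Energies are given in electronic energy at B3LYP-D3(BJ)/def2-SVP in the gas phase, unless something else is named, and a barrier is counted from the minimum at the reactant end of the path. The bond orders are of Wiberg's kind, in the IAO basis.

Keep your eye on C8, on its two ring bonds, and on the energy that goes with them. 25% into the stretch of the path in which the bonds change, the electronic energy at B3LYP-D3(BJ)/def2-SVP in the gas phase stands at 35.2 kcal/mol above the minimum at the reactant end of the path; C1-C8 is 1.93 Å long (bond order 0.69), C9-C8 is 1.65 Å long (0.87).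

Now go on to the saddle point. Where does it sit? The transition state comes at 56% of the stretch of the path in which the bonds change. Judged by how far the bond changes have come, the transition state is late. And how high is it? The calculation gives a barrier of 55.0 kcal/mol in electronic energy above the minimum at the reactant end of the path at B3LYP-D3(BJ)/def2-SVP in the gas phase, and beside it stands a barrier of 56.1 kcal/mol in electronic energy above the minimum at the reactant end of the path at ωB97M-V/def2-TZVP//B3LYP-D3(BJ)/def2-SVP in the gas phase.

What about the shape of the profile, does anything interrupt it? The path runs in one stage. Then take the two breaking bonds on C8 and ask how they compare along the stretch. C1-C8 reaches half of its change at 44% of the stretch of the path in which the bonds change, and C9-C8 reaches half of its change at 54% of that stretch.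

Now look beyond the saddle point, at the distances between C8 and its two old ring neighbours, C1 and C9. 97% into the stretch of the path in which the bonds change, the electronic energy at B3LYP-D3(BJ)/def2-SVP in the gas phase stands at 42.0 kcal/mol above the minimum at the reactant end of the path; C1-C8 is 2.71 Å long (bond order 0.05), C9-C8 is 2.60 Å long (0.07). At 97% of that stretch the path is not yet at its end: the energy there lies 10.2 kcal/mol above the minimum at the product end of the path. The step has a reaction energy of 31.8 kcal/mol in electronic energy between the minima at the two ends of the path at B3LYP-D3(BJ)/def2-SVP in the gas phase. B3LYP-D3(BJ)/def2-SVP puts this step's reaction energy too high: on the same geometries ωB97M-V/def2-TZVP gives +26.6 kcal/mol.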